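How high is the barrier for `n1n[c:6](n2c(COC)ncc2c1)[O-:4].c1(ccc(F)cc1)[CH2:9][Br:3]>>c1nc(COC)n2c1cnn[c:6]2[O:4][CH2:9]c1ccc(cc1)F.[Br-:3]`, and what does the transition state look like?

With only the structures in view, the forecaster reasoned that O4 should attack C9 from the back and that bromide should leave from the opposite side.

Let us take the drawing slowly. The substrate is a five-membered ring fused to a six-membered ring, and the two rings share a nitrogen. O4 carries the negative charge and stands on C6 of the six-membered ring. A methoxymethyl group stands on the five-membered ring. In the fluorobenzyl bromide, C9 is a methylene group between a benzene ring and Br3, and the fluorine sits para to C9. O4-C9 forms and C9-Br3 breaks, and the other product is a bromide ion.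

The drawing shows an SN2 attack on an alkyl halide by an aryloxide.

Now back to the forecaster and its estimate. The forecaster reasoned that the first electrostatic attraction of the two partners should not lower the barrier. It thought that the charge of O4 should spread over C6 and the ring nitrogens, and that this should raise the barrier. It expected the benzylic carbon and the good leaving group to work the other way. The forecaster pictured a fairly central transition state, and it reasoned that both changing bonds should be stretched there. The forecaster concluded with one figure for the barrier and one length for each of these two bonds.

With that estimate on the table, we can turn to the calculation.

The source of geometries and energies is OrbMol v2, which is a neural network potential.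

The measure is gas-phase electronic energy, from the two partners' complex, save where noted.

The calculation gives a barrier of 17.2 kcal/mol. The blind forecast of 13.0 kcal/mol for the barrier lies 4.2 kcal/mol under the calculated value. The path was traced from a single starting conformer.

Next we look inside the saddle point. Wiberg bond orders and charges come from GFN2-xTB. The geometry around the methylene carbon shows O4-C9-Br3 at 166° in the transition state. Bonding there comes out as a bond order of 0.32 for O4-C9 in the transition structure and a bond order of 0.45 for C9-Br3, and the ring side of the oxygen has a bond order of 1.39 for C6-O4. Each partner's charge deserves a look too. The substrate has given up charge at the saddle point, and the fluorobenzyl bromide has taken up charge at the transition state.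

Now for the distances, one bond at a time. The new bond to oxygen appears with O4-C9 at 1.45 Å at the product end and an O4-C9 distance of 1.99 Å in the transition state. The guess of 2.02 Å for O4-C9 is 0.03 Å longer than the calculated value.

The bromine side carries C9-Br3 at 1.98 Å in the path's first minimum against a C9-Br3 distance of 2.55 Å at the saddle point. The forecast of 2.38 Å for C9-Br3 is 0.17 Å shorter than the calculated value. The potential was fitted to ωB97M-V with def2-TZVPD.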